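`O=c1o[cH:4][c:9](C(F)(F)F)[cH:2][cH:8]1.FC(F)[C:6]#[CH:5]>>O=C1O[C@H:4]2[C:9](C(F)(F)F)=[CH:2][C@@H:8]1[C:6](C(F)F)=[CH:5]2`

`O=c1o[cH:4][c:9](C(F)(F)F)[cH:2][cH:8]1.[CH:6]#[CH:5]>>O=C1O[C@@H:4]2[C:9](C(F)(F)F)=[CH:2][C@H:8]1[CH:6]=[CH:5]2`

The two reactions drawn here belong to one class: read from left to right, each is a Diels-Alder reaction of a 2-pyrone with an alkyne.

The single change between the two structures sits on the alkyne: the difluoromethyl member carries a difluoromethyl group on C6, and the hydrogen member carries a plain hydrogen there. C5 bears a hydrogen in both members. The other partner is the same molecule in both: a pyrone, a six-membered ring of five carbons and one oxygen, with a carbonyl carbon beside that oxygen. Going round the ring from the oxygen, we meet C4, then C9 with its trifluoromethyl group, then C2, then C8, and C8 is bonded to the carbonyl carbon. In both reactions, C8-C6 and C4-C5 form, and no bond breaks. C6-C5, a triple bond in the alkyne, is a double bond in the product. C2-C9 rises to a double bond, while C8-C2 and C9-C4 each drop to a single bond. The group that varies stands directly on C6, an atom that gains a bond to C8. Each product is a bridged lactone with C4 and C8 as bridgeheads, linked by the ring oxygen and the carbonyl carbon, by C9 and C2, and by C5 and C6.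

For either member a barrier is the height above the separated molecules; a gap is called only where it is larger than 1.0 kcal/mol; no structure is optimised anew for the other kind of energy: geometries and harmonic frequencies are those of B3LYP-D3(BJ)/def2-SVP; the barriers are told at B3LYP-D3(BJ)/def2-SVP, in the gas phase, all of them; for the free energies every molecule counts as an ideal gas at 1 atm and 298.15 K; at the saddle point the two molecules move as one: of two molecules' translation and rotation only one molecule's is left, and the free energy counts that loss where the electronic energy does not.

In electronic energy the calculation gives 15.8 kcal/mol for the difluoromethyl member and 18.4 kcal/mol for the hydrogen member: the two lie 2.6 kcal/mol apart, and the difluoromethyl member has the lower barrier.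

In free energy, the difluoromethyl member has a barrier of 29.1 kcal/mol and the hydrogen member one of 29.3 kcal/mol; the gap, 0.2 kcal/mol, is too close to call.

From electronic energy to free energy the difluoromethyl member's barrier moves by +13.3 kcal/mol and the hydrogen member's by +10.9 kcal/mol; the gap between the two, counted as the hydrogen member's barrier less the difluoromethyl member's, changes from +2.6 kcal/mol to +0.2 kcal/mol, by 2.4 kcal/mol.

Among 533 counted pairs that 315 reactions of the class form, a gap moves by 0.6 kcal/mol in the median where a barrier moves by 13.3 kcal/mol (sizes alone), and by 1.9 kcal/mol or less in eight pairs of ten; 344 of the pairs have a gap that is called in electronic energy: in free energy the order is kept in 265 of these, turned round in 4 and too close to call in 75; the count holds this pair too.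

Should a further pair of this class come up, what the gap is in electronic energy serves as the estimate in free energy, and 1.9 kcal/mol is what eight of ten keep within; the barriers themselves move at least twice as far: 13.3 kcal/mol in the median against 0.6 kcal/mol; these numbers are on the change of the kind of energy alone, not on how true the harmonic treatment is.

This pair's own move of the gap, 2.4 kcal/mol, lies beyond the 1.9 kcal/mol of eight in ten; the difluoromethyl member has the lower barrier in electronic energy; in free energy the two are too close to call.

How often such an estimate holds was counted on some computed cases of the class; for further cases it may hold less often.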